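Bonds to make in `C=C[N:7]=[N+:1]=[N-:8].c1cncc(C[C:5]#[CH:3])c1>>C=C[n:7]1[n:1][n:8][cH:3][c:5]1Cc1cccnc1`: N7-C5 and N8-C3. Reading the labels, N7 is the azide nitrogen that carries the vinyl group, N1 is the central nitrogen and N8 is the terminal one. C3 is the alkyne carbon with the hydrogen on it, and C5 is the alkyne carbon attached to the methylene link to the pyridine ring. So the vinyl-bearing nitrogen goes to the substituted carbon, and the terminal nitrogen goes to the carbon with the hydrogen. Nothing is drawn as breaking outright. C5-C3 is drawn triple on the left and as a ring bond on the right, and N1-N8 passes from the azide chain into the ring. The vinyl group and the pyridine ring carry through as drawn. The product as drawn holds a new five-membered ring.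

As drawn, from left to right, this step is a 1,3-dipolar cycloaddition of an azide to an alkyne.

Open questions for later me: how high is the barrier to this step, and is that one number or several? If the energy method changes and the geometries stay, where does the barrier go? And where does the step end up in energy once the ring is closed?

One saddle point can be quoted as several different barriers, all of them correct, so the setting has to come before any number. The setting, unless another is named: electronic energy, ωB97M-V/def2-TZVP//B3LYP-D3(BJ)/def2-SVP, the gas phase; a barrier is measured from the separated molecules.

The climb to the saddle point comes out as an 18.7 kcal/mol barrier in electronic energy above the separated molecules at ωB97M-V/def2-TZVP//B3LYP-D3(BJ)/def2-SVP in the gas phase.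

Now the same stationary structures, with only the energy method swapped. With the saddle point and the minima on both sides kept as optimised at B3LYP-D3(BJ)/def2-SVP, the barrier in electronic energy above the separated molecules in the gas phase comes to 12.0 kcal/mol at B3LYP-D3(BJ)/def2-SVP, 10.6 kcal/mol at B3LYP-D3(BJ)/6-31G(d), 16.7 kcal/mol at M06-2X/6-31G(d), 20.5 kcal/mol at ωB97X-D/def2-TZVP and 18.7 kcal/mol at ωB97M-V/def2-TZVP.

Worth writing down each shift on its own, against the level that produced the geometries. Taking them in turn, set against B3LYP-D3(BJ)/def2-SVP, B3LYP-D3(BJ)/6-31G(d)//B3LYP-D3(BJ)/def2-SVP lowers the barrier, counted from the separated molecules, by 1.4 kcal/mol, both in electronic energy in the gas phase. Next, set against B3LYP-D3(BJ)/def2-SVP, M06-2X/6-31G(d)//B3LYP-D3(BJ)/def2-SVP raises the barrier, counted from the separated molecules, by 4.7 kcal/mol, both in electronic energy in the gas phase. And for the last of the three, set against B3LYP-D3(BJ)/def2-SVP, ωB97X-D/def2-TZVP//B3LYP-D3(BJ)/def2-SVP raises the barrier, counted from the separated molecules, by 8.5 kcal/mol, both in electronic energy in the gas phase.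

Now the other end of the path, with the ring closed. The step ends with a reaction energy in electronic energy between the minima at the two ends of the path at B3LYP-D3(BJ)/def2-SVP in the gas phase that comes to -65.6 kcal/mol. The path closes with a reaction energy in electronic energy between the minima at the two ends of the path at ωB97M-V/def2-TZVP//B3LYP-D3(BJ)/def2-SVP in the gas phase that comes to -67.0 kcal/mol.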